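What sits at the atoms that react in this step, and which bonds change between them?

Start with the drawing, and with the groups on and next to the reacting atoms: `CC(=O)O[C@H]1C(C)(C)[C@H:2]2[C:6](=O)[O:5][C@@H:3]1[CH:8]=[CH:9]2>>O=[C:6]=[O:5].CC(=O)O[C@H]1C(C)(C)[CH:2]=[CH:9][CH:8]=[CH:3]1`.

As drawn, from left to right, this step is a retro-Diels-Alder loss of carbon dioxide from the bicyclic adduct of a 2-pyrone and an alkene.

The reactant `CC(=O)O[C@@H]1[C@H:3]2[CH:8]=[CH:9][C@H:2]([C:6](=O)[O:5]2)C1(C)C` is a bicycle with C2 and C3 as its bridgeheads, and each of these two carbons carries one hydrogen. Three bridges of two atoms join them. Next to C2 stands a carbon with two methyl groups, and next to C3 stands a carbon with one hydrogen and an acetoxy group, bonded to the ring through its single-bonded oxygen. These two neighbours are bonded to each other and make up one bridge. A second bridge consists of C6 and O5: C6 is a carbonyl carbon bonded to C2, and O5 is the oxygen bonded to C3. The third bridge is the double bond between C8 and C9, with C8 bonded to C3 and C9 bonded to C2, and each of these alkene carbons carries one hydrogen.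

Two bonds break: C2-C6 and C3-O5. O5-C6 rises to a double bond. C6, O5 and the carbonyl oxygen make up the carbon dioxide `O=C=O`. C2-C9 rises to a double bond, C8-C3 rises to a double bond, and C9-C8 drops to a single bond. The other product, `CC(=O)O[C@@H]1[CH:3]=[CH:8][CH:9]=[CH:2]C1(C)C`, is a cyclohexadiene. Its ring holds C2, C9, C8, C3 and the two carbons of the saturated bridge.

As its zero a barrier has the reactant at its lowest located minimum; the structures are the gas-phase ones throughout, and a solvent model is laid on them in single-point calculations; the level is B3LYP-D3(BJ)/def2-SVP throughout, and the kind of energy is electronic.

From a conductor-like polarizable continuum model of acetonitrile to the SMD (solvation model based on density) continuum model of acetonitrile this step's barrier goes from 30.9 kcal/mol to 31.3 kcal/mol; that makes a shift of +0.4 kcal/mol.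

With 400 steps of this class counted, this change of model moves the barrier by +0.3 kcal/mol in the median; +0.1 kcal/mol to +0.4 kcal/mol covers eight of ten steps; this step, itself counted, lies at the upper edge of that span.

With a further step of the class in view, the estimate of the barrier in the SMD model of acetonitrile is the value in the conductor-like model of acetonitrile plus 0.3 kcal/mol; the margin on that is 0.2 kcal/mol, the span's greatest distance from the median; the margin speaks of the shift alone and leaves open whether either model is right; more than half of the median shift is margin here (0.2 kcal/mol of 0.3 kcal/mol): the direction carries to a further step, the size much less so.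

For the step at hand, 30.9 kcal/mol plus 0.3 kcal/mol gives 31.2 kcal/mol; the barrier computed in the SMD model of acetonitrile is 31.3 kcal/mol; the gap, 0.1 kcal/mol, lies inside the margin; with nothing added the gap would be 0.4 kcal/mol.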